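When the two ends of this alkyne are joined to the two carbons of this ketene, which of the new bonds gets there first?

The reaction as drawn is `O=[C:4]=[C:2](F)F.COC(=O)[C:5]#[C:1]C>>COC(=O)[C:5]1=[C:1](C)[C:4](=O)[C:2]1(F)F`. As drawn, from left to right, this step is a [2+2] cycloaddition of a ketene with an alkyne to a cyclobutenone. Partner A is `O=[C:4]=[C:2](F)F`, which bears C2 and C4, and partner B is `C[C:1]#[C:5]C(=O)OC`, which bears C1 and C5.

Start with the atoms. In partner A, C4 carries the oxygen and is double-bonded to C2, and C2 carries two fluorine atoms. In partner B, C5 carries the ester group, C1 carries the methyl group, and a triple bond joins the two. The product is a four-membered ring of C2, C4, C1 and C5, with the oxygen still on C4, the two fluorine atoms still on C2, and a double bond between C1 and C5. Two bonds form, C2-C5 and C4-C1. C2-C4 drops to a single bond. The two new bonds differ: one joins the carbon with the fluorine atoms to the carbon with the ester group, the other joins the carbon with the oxygen to the carbon with the methyl group. Do they form at one pace? Does an intermediate stand between them?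

The path settles the second of these: the path runs in two stages through a single transition state, with no minimum between them.

How close have the reacting carbons come at that saddle point? The transition state has lengths of 2.71 Å for C2-C5 and 1.96 Å for C4-C1 at the transition state. The finished ring has a C2-C5 distance of 1.52 Å at the product end of the path and a C4-C1 distance of 1.51 Å.

Distances are one measure, and there is a second. By bond order is meant the Wiberg bond order in the IAO basis, by charge the IAO charge, at B3LYP-D3(BJ)/def2-SVP. How far has each new bond come? The bond order of C2-C5 at the transition state, 0.08, is smaller than that of C4-C1, 0.34. C2-C5 stands at 9% of its change in bond order at the transition state, and C4-C1 stands at 34% of its change in bond order. As for the sequence, along the path C4-C1 changes before C2-C5.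

What of the double bond of partner A and the triple bond of partner B? The transition state has C2-C4 with a bond order of 1.44 at the transition state and C1-C5 with a bond order of 2.37. Where, then, does this point lie between reactant and product? The two forming bonds have made 21% of their change in bond order on average, and this is an early transition state.

Now the energies. The level is ωB97X-D/def2-TZVP//B3LYP-D3(BJ)/def2-SVP in the gas phase, the energies are given in electronic energy and a barrier is counted from the separated molecules, unless something else is named. Which pairing of frontier orbitals lies closer? The gap from the HOMO of partner B to the LUMO of partner A at B3LYP-D3(BJ)/def2-SVP, 4.6 eV, is smaller than the gap from the HOMO of partner A to the LUMO of partner B at B3LYP-D3(BJ)/def2-SVP, 5.6 eV.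

What does it cost to bend each partner into its shape at the saddle point? The electronic distortion energy of partner A at B3LYP-D3(BJ)/def2-SVP in the gas phase, 15.1 kcal/mol, is larger than that of partner B, 3.3 kcal/mol. Against that cost stands an electronic interaction energy of -13.9 kcal/mol between the two distorted partners at the transition state at B3LYP-D3(BJ)/def2-SVP in the gas phase.

How high is the climb? The calculation gives a 10.4 kcal/mol barrier at ωB97X-D/def2-TZVP//B3LYP-D3(BJ)/def2-SVP in the gas phase, in electronic energy, above the separated molecules.

Where does the step end? It closes with a reaction energy of -74.6 kcal/mol at ωB97X-D/def2-TZVP//B3LYP-D3(BJ)/def2-SVP in the gas phase, in electronic energy, between the separate, relaxed molecules of the two sides.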